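Question: how high is the barrier for loss of dihydrogen from `C/C(O)=N/C(C)O`, and how does that number move when the level of theory is changed on the same structures?

Answer. Start from the labelled reactant `C/[C:3](=[N:9]/[CH:5](C)O)[OH:7]`. C3 carries a methyl group and the hydroxyl oxygen O7, which holds H7, and C3 is drawn with a double bond to N9. N9 is joined by a single bond to C5. C5 carries a methyl group, a hydroxyl group of its own and H5. The products are `C[C:3](=[O:7])/[N:9]=[C:5](/C)O` and `[H][H]`. Reading one side against the other, two bonds break, C5-H5 and O7-H7, and one bond forms, H7-H5. Along the chain between the two hydrogen atoms, C5-N9 rises to a double bond, C3-N9 drops to a single bond, and C3-O7 rises to a double bond. At the saddle point the reacting atoms H5, C5, N9, C3, O7 and H7 form a ring of six atoms.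

How high is the climb to that ring, and where does the product pair lie against the reactant? As a convention for what comes next, energies are given in electronic energy at B3LYP-D3(BJ)/def2-SVP in the gas phase, unless something else is named, and a barrier is counted from the minimum at the reactant end of the path. For the saddle point the calculation finds a barrier in electronic energy above the minimum at the reactant end of the path at B3LYP-D3(BJ)/def2-SVP in the gas phase that comes to 44.8 kcal/mol. The two ends of the path are separated by a reaction energy of 16.9 kcal/mol in electronic energy between the minima at the two ends of the path at B3LYP-D3(BJ)/def2-SVP in the gas phase.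

What do the other levels give as single points on these optimised structures? Taking away the dispersion term comes first, and the result is a barrier in electronic energy above the minimum at the reactant end of the path at B3LYP/def2-SVP//B3LYP-D3(BJ)/def2-SVP in the gas phase that comes to 46.3 kcal/mol. Against the starting level, in electronic energy in the gas phase, the change from B3LYP-D3(BJ)/def2-SVP to B3LYP/def2-SVP//B3LYP-D3(BJ)/def2-SVP raises the barrier, counted from the minimum at the reactant end of the path, by 1.5 kcal/mol. The next level returns a barrier in electronic energy above the minimum at the reactant end of the path at M06-2X/def2-TZVP//B3LYP-D3(BJ)/def2-SVP in the gas phase that comes to 52.6 kcal/mol, with a reaction energy of 18.8 kcal/mol in electronic energy between the minima at the two ends of the path at M06-2X/def2-TZVP//B3LYP-D3(BJ)/def2-SVP in the gas phase. Here in electronic energy in the gas phase, the change from B3LYP-D3(BJ)/def2-SVP to M06-2X/def2-TZVP//B3LYP-D3(BJ)/def2-SVP raises the barrier, counted from the minimum at the reactant end of the path, by 7.8 kcal/mol. The remaining level yields a barrier in electronic energy above the minimum at the reactant end of the path at ωB97M-V/def2-TZVP//B3LYP-D3(BJ)/def2-SVP in the gas phase that comes to 50.4 kcal/mol, beside a reaction energy of 17.7 kcal/mol in electronic energy between the minima at the two ends of the path at ωB97M-V/def2-TZVP//B3LYP-D3(BJ)/def2-SVP in the gas phase. For this saddle point, in electronic energy in the gas phase, the change from B3LYP-D3(BJ)/def2-SVP to ωB97M-V/def2-TZVP//B3LYP-D3(BJ)/def2-SVP raises the barrier, counted from the minimum at the reactant end of the path, by 5.6 kcal/mol.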